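Which bonds have to be made and broken in `Fc1cc(F)cc(/[CH:4]=[CH:2]/[CH2:9][B:3]2OCCO2)c1>>Fc1cc(F)cc([C@@H:4]([CH:2]=[CH2:9])[B:3]2OCCO2)c1`, and how far does the barrier of this step shift between two kinds of calculation?

B3-C4 has to be made and B3-C9 has to be broken. As drawn, from left to right, this step is a 1,3-borotropic shift of an allylboron compound.

Take the reactant atom by atom. It holds a chain of three carbons, C4, C2 and C9, with an aromatic ring at one end and boron at the other. C4 carries one hydrogen and a phenyl ring with fluorine atoms at both meta positions. C4 is joined to C2 by a double bond, and the phenyl ring and C9 stand trans across it. C2 carries one hydrogen. C9 is a methylene carbon, bonded to C2 by a single bond and to the boron atom, B3. B3 has three neighbours: C9 and two oxygen atoms. Those oxygens are linked to each other through a two-carbon bridge, and this closes a five-membered ring of boron, two oxygens and two carbons. The reactant has no stereocentre.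

Across the arrow, B3 leaves C9 and ends on C4, at the other end of the chain. C9-C2 rises to a double bond and C2-C4 drops to a single bond. The bonds within both rings are the same on the two sides of the arrow. New in the product are the B3-C4 bond and a terminal double bond: C4, a stereocentre as drawn, now bears boron, hydrogen, the phenyl ring and C2, and C9 is a terminal methylene carbon.

Counted from the reactant at its lowest located minimum: electronic energies, gas phase, geometries from B3LYP-D3(BJ)/def2-SVP throughout. -2.5 kcal/mol: by so much this step's barrier moves from B3LYP/def2-SVP, 44.4 kcal/mol, to B3LYP-D3(BJ)/def2-SVP, 41.9 kcal/mol. For that change the class's median is -2.5 kcal/mol over 47 steps computed alike; eight of ten lie between -3.0 kcal/mol and -1.5 kcal/mol; this step lies inside that span. The barrier at B3LYP/def2-SVP with the class's median added came within 1.0 kcal/mol of the barrier at B3LYP-D3(BJ)/def2-SVP in eight of ten or more of these steps: allow for as much on a next step of the class. For this step too the sum came within the allowance: 41.9 kcal/mol, 0.0 kcal/mol from its barrier at B3LYP-D3(BJ)/def2-SVP.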